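Student: When someone quotes "the barrier" for this cycloaddition, which number do they mean?

Tutor: Let us begin with the drawn structures. In `CC[C:5](C)=[N+:7]=[N-:8]` the carbon C5 carries an ethyl and a methyl group and is joined to N7, which is joined to the end nitrogen N8. In `COC[C:1]#[CH:6]` the carbon C1 bears a methoxymethyl group, while C6 bears only a hydrogen. In the product `CC[C@@:5]1(C)[N:7]=[N:8][CH:6]=[C:1]1COC` the bonds C5-C1 and N8-C6 are new bonds. At the transition state the reacting atoms form a ring of five atoms.

A forecaster who saw only the structures reasoned that a diazo carbon with two alkyl groups should be nucleophilic enough to engage a plain alkyne. It reasoned that the methoxymethyl group, not being conjugated with the triple bond, would hardly change the alkyne's reactivity. The forecaster expected an extra cost from joining the two substituted carbons, on top of the cost of bending two linear units toward the ring. For the reaction energy the forecaster argued that two sigma bonds would replace two weaker pi bonds, and that the cumulated dipole would be given up.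

Before any number, the convention: energies are given in electronic energy at ωB97M-V/def2-TZVP//B3LYP-D3(BJ)/def2-SVP in the gas phase, unless something else is named, and a barrier is counted from the separated molecules. For this saddle point the calculation gives a barrier of 11.1 kcal/mol in electronic energy above the separated molecules at ωB97M-V/def2-TZVP//B3LYP-D3(BJ)/def2-SVP in the gas phase. Against that number, the blind forecast of 18.0 kcal/mol for the barrier in electronic energy above the separated molecules at ωB97M-V/def2-TZVP//B3LYP-D3(BJ)/def2-SVP in the gas phase came out 6.9 kcal/mol too high. On the energy of the whole step, the blind forecast of -45.0 kcal/mol for the reaction energy in electronic energy between the separate, relaxed molecules of the two sides at ωB97M-V/def2-TZVP//B3LYP-D3(BJ)/def2-SVP in the gas phase came out 16.5 kcal/mol too high.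

Now keep the saddle point and change only the kind of energy. With the vibrations' ground level included one has a barrier of 12.1 kcal/mol in electronic energy with zero-point energy above the separated molecules at ωB97M-V/def2-TZVP//B3LYP-D3(BJ)/def2-SVP in the gas phase. The enthalpy of activation is the difference in enthalpy between the transition state and the starting molecules, thermal contributions included. Here it appears as a barrier of 11.6 kcal/mol in enthalpy above the separated molecules at ωB97M-V/def2-TZVP//B3LYP-D3(BJ)/def2-SVP in the gas phase. The next kind is a barrier of 25.3 kcal/mol in free energy (harmonic, 1 atm) above the separated molecules at ωB97M-V/def2-TZVP//B3LYP-D3(BJ)/def2-SVP in the gas phase. Treating the low modes differently leads to a barrier of 25.6 kcal/mol in free energy (low modes after Grimme, 1 atm) above the separated molecules at ωB97M-V/def2-TZVP//B3LYP-D3(BJ)/def2-SVP in the gas phase. With the other standard state the same saddle point has a barrier of 23.4 kcal/mol in free energy (harmonic, 1 M) above the separated molecules at ωB97M-V/def2-TZVP//B3LYP-D3(BJ)/def2-SVP in the gas phase.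

Finally, keep the geometries and change the level: the barrier in electronic energy above the separated molecules in the gas phase, always with the saddle point and the minima on both sides as optimised at B3LYP-D3(BJ)/def2-SVP, comes to 8.0 kcal/mol at B3LYP-D3(BJ)/def2-SVP, 10.6 kcal/mol at M06-2X/6-311+G(d,p), 7.5 kcal/mol at PBE0-D3(BJ)/def2-SVP, 13.0 kcal/mol at ωB97X-D/def2-TZVP and 11.1 kcal/mol at ωB97M-V/def2-TZVP. Set against the geometry's own level, in electronic energy in the gas phase, the change from B3LYP-D3(BJ)/def2-SVP to ωB97X-D/def2-TZVP//B3LYP-D3(BJ)/def2-SVP raises the barrier, counted from the separated molecules, by 5.0 kcal/mol.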